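The difluoromethyl member: `C[N+:9](C)([CH2:6][C:3](C(F)F)=[CH2:2])[O-:5]>>C[N:9](C)[O:5][CH2:2][C:3](C(F)F)=[CH2:6]`

The propanoyl member: `CCC(=O)[C:3](=[CH2:2])[CH2:6][N+:9](C)(C)[O-:5]>>CCC(=O)[C:3]([CH2:2][O:5][N:9](C)C)=[CH2:6]`

Each of the two reactions drawn here, read from left to right, is a [2,3]-Meisenheimer rearrangement of an allylic amine oxide.

What stays the same in both reactions is the reacting core. Each reactant is an amine oxide: N9 carries two methyl groups, a formal positive charge, the oxygen O5 with a formal negative charge, and an allyl chain joined through C6. In that chain C6 is bonded to C3, and C3 is doubly bonded to the methylene end C2. In the same step of each reaction, C2-O5 forms and C6-N9 breaks. C2-C3 drops to a single bond, and C3-C6 rises to a double bond. The bond between nitrogen and oxygen stays in place. One group is changed, and it sits on C3: the difluoromethyl member has there a carbon bearing two fluorine atoms and one hydrogen, the propanoyl member a carbonyl carbon bearing an ethyl group. C3 itself is in neither bond that forms or breaks; it stands next to C2, which gains a bond, and to C6, which loses one. In each product, N9 and O5 carry no formal charge, and the chain runs from O5 through C2 to C3, which keeps its group and ends in the methylene C6.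

Each structure is optimised at B3LYP-D3(BJ)/def2-SVP, and the harmonic frequencies are computed on it at the same level; for either member a barrier is the height above the reactant at its lowest located minimum; which barrier is the lower is said only for gaps over 1.0 kcal/mol; the level and the medium stay the same throughout: B3LYP-D3(BJ)/def2-SVP, in the gas phase; a free energy here means 298.15 K and an ideal gas at 1 atm for every molecule.

In electronic energy the calculation gives 12.3 kcal/mol for the difluoromethyl member and 10.0 kcal/mol for the propanoyl member; the gap is 2.3 kcal/mol, and the lower barrier is the propanoyl member's.

The barriers in free energy are 10.7 kcal/mol for the difluoromethyl member and 9.6 kcal/mol for the propanoyl member, a gap of 1.1 kcal/mol with the propanoyl member as the lower.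

The difluoromethyl member's barrier moves by -1.6 kcal/mol from electronic energy to free energy, the propanoyl member's by -0.4 kcal/mol: the gap (the propanoyl member's barrier less the difluoromethyl member's) goes from -2.3 kcal/mol to -1.1 kcal/mol and so moves by 1.2 kcal/mol.

Across 196 counted pairs of 103 reactions in this class, the median size of a barrier's move is 1.2 kcal/mol, that of a gap's move 0.6 kcal/mol; 1.0 kcal/mol or less is the move of eight gaps in ten; 110 of the pairs have a gap that is called in electronic energy: in free energy the order is kept in 94 of these, turned round in none and too close to call in 16; this pair is among those counted.

Should a further pair of this class come up, the gap in free energy is usually found within 1.0 kcal/mol of the gap in electronic energy; a single barrier is another matter: its median move, 1.2 kcal/mol, is at least twice the gap's, 0.6 kcal/mol; none of these numbers says how accurate the harmonic treatment is.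

For this pair the gap's move is 1.2 kcal/mol: beyond the 1.0 kcal/mol that covers eight cases of ten; the order of the two holds, with the propanoyl member the lower in electronic energy as in free energy.

How often such an estimate holds was counted on some computed cases of the class; for further cases it may hold less often.

Outside that comparison, on the same geometries, the more reliable ωB97M-V/def2-TZVP gives electronic barriers of 22.2 kcal/mol for the difluoromethyl member and 17.3 kcal/mol for the propanoyl member.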